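Which bonds have to be made and broken in `O=[S:8]1(=O)[CH2:9][C:1](c2ccccn2)=[C:5](C(F)(F)F)[CH2:3]1>>O=[S:8]=O.FC(F)(F)[C:5]([C:1](c1ccccn1)=[CH2:9])=[CH2:3]`? Read the labels and you can answer that yourself. C9-S8 breaks. C3-S8 breaks. C9-C1 rises to a double bond, C5-C3 rises to a double bond, and C1-C5 drops to a single bond. Two bonds break, no new link forms between atoms that were apart, and the other three bonds change their order.

Now walk round the ring of the reactant, `O=[S:8]1(=O)[CH2:9][C:1](c2ccccn2)=[C:5](C(F)(F)F)[CH2:3]1`. It has five atoms: S8, C9, C1, C5 and C3. S8 carries two oxygens and is bonded to the two methylene carbons, C9 and C3. C9 is bonded to C1, C3 is bonded to C5, and C1 and C5 share the double bond of the ring. What stands on that double bond? C1 bears a six-membered ring with one nitrogen, joined through the carbon next to that nitrogen, and C5 bears the trifluoromethyl group. So the two sides of the ring differ: C9 is the methylene end beside the six-membered ring, and C3 is the methylene end beside the trifluoromethyl group. Count the hydrogens too: C9 and C3 keep two each, and C1 and C5 have none.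

What leaves? S8 goes with both its oxygens, as sulfur dioxide, `O=S=O`. What stays? A chain of four carbons, C9, C1, C5 and C3, and that chain is the diene `[CH2:9]=[C:1]([C:5](=[CH2:3])C(F)(F)F)c1ccccn1`. Its two ends are the methylene carbons C9 and C3, and its inner carbons C1 and C5 still carry the six-membered ring and the trifluoromethyl group. The ring of the reactant is gone, and one molecule has become two. All five bond changes belong to the same step, and this step has one saddle point. How high does it stand?

Each number in a solvent rests on single points at the gas-phase geometries, in electronic energy at B3LYP-D3(BJ)/def2-SVP, and is set against the gas phase; the barrier is counted from the minimum at the reactant end of the path; up to 0.5 kcal/mol counts as about the same. For this step, the calculation gives a barrier of 19.8 kcal/mol in the gas phase. With the conductor-like model, acetonitrile raises the barrier by 1.9 kcal/mol; toluene raises it by 1.1 kcal/mol. With SMD, acetonitrile raises the barrier by 2.4 kcal/mol; toluene raises it by 1.6 kcal/mol. Which of the two continuum models is used, the conductor-like one or SMD, moves the barrier by no more than 0.5 kcal/mol for either solvent. The charges are IAO charges. The labelled atoms are S8, C9, C1, C5 and C3 of the ring as drawn: C9-S8 and C3-S8 break, C9-C1 and C5-C3 rise to double bonds, and C1-C5 drops to a single bond. The labelled atoms bear 0.63 e less charge, whatever its sign, at the transition state than at the reactant end of the path. Take 100 steps computed alike whose labelled atoms bear over 0.10 e less charge, signs aside, at the transition state: acetonitrile in the conductor-like model lowers the barrier in 31 of them, leaves it about the same in 35 and raises it in 34; this step is among the 34 with the higher barrier; in SMD acetonitrile raises this step's barrier. This step's gas-phase barrier is better taken from ωB97M-V/def2-TZVP, which on the same geometries gives 33.8 kcal/mol.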